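I start at the reactant end of the path, with every atom where the drawing puts it. The reaction as drawn is `CC(N)(C[CH:8]([CH3:7])[CH2:6]C)[CH:2]=[O:4]>>CC(N)(C[CH:8]=[CH2:7])[CH:2]([OH:4])[CH2:6]C`. I take the left side. C8 is a methine carbon with three carbon neighbours. One is C7, a methyl carbon, and H7 is one of its hydrogens. One is C6, the methylene of an ethyl group. The third is a methylene that links C8 to a quaternary carbon. That quaternary carbon bears a methyl group, an amino group and the aldehyde carbon C2, which holds O4 by a double bond.

Now the right side. The ethyl group stands on C2. The former H7 stands on O4. C8 and C7 share a double bond at the end of the chain. I write the changes down. C6-C2 forms. O4-H7 forms. C8-C6 breaks. C7-H7 breaks. C8-C7 rises to a double bond. C2-O4 drops to a single bond. That makes two bonds formed and two broken. No bond of the amino group changes. I walk the atoms in turn: C6, C2, O4, H7, C7, C8, and back to C6. At the transition state the reacting atoms form a ring of six atoms.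

Some things stay open, and I will ask each one where the path reaches it. I fix the conventions now. For the energies, barriers are counted from the minimum at the reactant end of the path; unless something else is named they are given in electronic energy, in the gas phase, at B3LYP-D3(BJ)/def2-SVP. For the bonds, charges are IAO charges and bond orders are Wiberg bond orders in the IAO basis.

I watch C6 and C2 across the ring, and O4 and H7 as well. At 3% of the stretch of the path in which the bonds change the electronic energy at B3LYP-D3(BJ)/def2-SVP in the gas phase is 46.6 kcal/mol above the minimum at the reactant end of the path, with C6-C2 at 2.36 Å (bond order 0.06), O4-H7 at 1.99 Å (0.02), C8-C6 at 1.88 Å (0.90), C7-H7 at 1.09 Å (0.93).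

Where on the path does the transition state lie? The transition state lies at 61% of the stretch of the path in which the bonds change. How high does it stand? The calculation gives a barrier of 91.0 kcal/mol in electronic energy above the minimum at the reactant end of the path at B3LYP-D3(BJ)/def2-SVP in the gas phase. Beside it stands a barrier of 96.7 kcal/mol in electronic energy above the minimum at the reactant end of the path at ωB97M-V/def2-TZVP//B3LYP-D3(BJ)/def2-SVP in the gas phase.

How far have the four bonds come at that saddle point? The four forming and breaking bonds have made 44% of their change in bond order at the transition state, on average: by that measure (under 40% early, over 60% late) it is central; where it lies on the way, in per cent of the stretch, is another measure. Which new bond is further along there? At the transition state, C6-C2 is further along than O4-H7. And which breaking bond? C8-C6 is further along than C7-H7 at the transition state.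

I commit to H7 next, the atom between C7 and O4. At 75% of the stretch of the path in which the bonds change the electronic energy at B3LYP-D3(BJ)/def2-SVP in the gas phase is 85.3 kcal/mol above the minimum at the reactant end of the path, with C6-C2 at 1.79 Å (bond order 0.81), O4-H7 at 1.41 Å (0.37), C8-C6 at 2.40 Å (0.13), C7-H7 at 1.31 Å (0.50). The point at 75% of that stretch is not the path's end: its energy stands 71.9 kcal/mol above the minimum at the product end of the path. The calculation puts the whole step at a reaction energy of 13.4 kcal/mol in electronic energy between the minima at the two ends of the path at B3LYP-D3(BJ)/def2-SVP in the gas phase.

Do the bonds change together or one after the other? Along the path C6-C2 changes before O4-H7, and along the path C8-C6 changes before C7-H7. I check the crossed pairs as well. Along the path C7-H7 lags behind C6-C2, and along the path O4-H7 lags behind C8-C6.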